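What the forecaster could see was the structures, the bonds that change, the level of theory, the medium and the question put to it; it could see no number of the calculation. The reaction as drawn is `COC(=O)CC[N:9](C)C.C[CH2:7][Cl:1]>>COC(=O)CC[N+:9](C)(C)[CH2:7]C.[Cl-:1]`. As drawn, from left to right, this step is a Menshutkin reaction (an amine with an alkyl halide). Partner A is `COC(=O)CC[N:9](C)C`, which bears N9, and partner B is `C[CH2:7][Cl:1]`, which bears Cl1 and C7. In partner A, N9 bears two methyl groups and a chain of two methylene carbons that leads to the carbonyl carbon of a methyl ester. In partner B, C7 is a methylene carbon that bears a methyl group and Cl1. The bond N9-C7 forms and the bond C7-Cl1 breaks. Both partners are neutral as drawn; the products are a cation with a formal positive charge on N9 and a chloride anion.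

From these structures the forecaster reasoned that N9 would attack C7 from the back side and that Cl1 would leave in the same step. It expected a trigonal bipyramidal arrangement at C7 in the transition state. The forecaster argued that charge would be created along the path. It reasoned that a polar medium would therefore stabilise the transition state relative to the neutral complex. It thought that chloride would be only a moderate leaving group. The ester group was thought to withdraw mildly through the chain, which would slow the attack slightly. The forecaster concluded that breaking the carbon-chlorine bond would be the costly part. It pictured a central transition state, with the carbon-chlorine bond stretched and the nitrogen-carbon bond substantially formed but still long. It guessed a value for the barrier and one for each of these two distances.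

The first question for the calculation is the height of the climb. Barriers are counted from the complex of the two partners; unless something else is named they are given in electronic energy, in a conductor-like polarizable continuum model of acetonitrile, at ωB97M-V/def2-TZVP//B3LYP-D3(BJ)/ma-def2-SVP (with p functions on hydrogen); the geometries were optimised in that medium too. The calculation gives a barrier of 17.5 kcal/mol in electronic energy above the complex of the two partners at ωB97M-V/def2-TZVP//B3LYP-D3(BJ)/ma-def2-SVP (with p functions on hydrogen) in a conductor-like polarizable continuum model of acetonitrile. The blind forecast of 23.0 kcal/mol for the barrier in electronic energy above the complex of the two partners at ωB97M-V/def2-TZVP//B3LYP-D3(BJ)/ma-def2-SVP (with p functions on hydrogen) in a conductor-like polarizable continuum model of acetonitrile was 5.5 kcal/mol too high. The same path carries a -22.2 kcal/mol reaction energy in electronic energy between the minima at the two ends of the path at ωB97M-V/def2-TZVP//B3LYP-D3(BJ)/ma-def2-SVP (with p functions on hydrogen) in a conductor-like polarizable continuum model of acetonitrile. The path has a single stage, and the saddle point has a single imaginary frequency of 411i cm-1. Of the stretching of the two forming and breaking bonds in the imaginary mode, N9-C7 makes up 51%.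

Next comes the geometry at that saddle point. The optimised structure has an angle N9-C7-Cl1 of 159° at the transition state. For the forming bond, the path holds an N9-C7 distance of 1.53 Å at the product end of the path and an N9-C7 distance of 2.32 Å at the transition state. The forecast of 2.10 Å for N9-C7 was 0.22 Å too short. The bond to chlorine starts from a C7-Cl1 distance of 1.85 Å at the reactant end of the path and stands at a C7-Cl1 distance of 2.32 Å at the transition state. The forecast of 2.40 Å for C7-Cl1 was 0.08 Å too long, which counts as a hit.

What remains is the distribution of electrons along the path. By bond order is meant the Wiberg bond order in the IAO basis, by charge the IAO charge, at B3LYP-D3(BJ)/ma-def2-SVP (with p functions on hydrogen). At the nitrogen the calculation has N9 with a charge of -0.24 e at the reactant end of the path and N9 with a charge of -0.15 e at the transition state. For the carbon, C7 with a charge of -0.18 e at the reactant end of the path stands beside C7 with a charge of -0.06 e at the transition state. The chlorine atom shows Cl1 with a charge of -0.21 e at the reactant end of the path and Cl1 with a charge of -0.63 e at the transition state. Partner A has given up 0.23 e of charge at the transition state, and partner B has taken up 0.23 e of charge at the transition state. The optimised structure has N9-C7 with a bond order of 0.28 at the transition state and C7-Cl1 with a bond order of 0.48. N9-C7 has covered 30% of the way to its product bond order, and C7-Cl1 has covered 49% of the way to its product bond order. The two forming and breaking bonds have made 39% of their change in bond order on average. The blind forecast that the transition state would be central does not hold: the saddle point is early.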